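What sits on the reacting atoms? The drawing is all that can be trusted at this point: `c1ccc([N+:4](=[CH2:2])[O-:7])cc1.Br[C:5]#[CH:8]>>Br[C:5]1=[CH:8][O:7][N:4](c2ccccc2)[CH2:2]1`. C2 is a methylene end bonded to N4. N4 carries the phenyl group and O7, with a formal positive charge on N4 and a formal negative charge on O7. C5 bears the bromine, and C8 bears one hydrogen. The step drawn here, read from left to right, is a 1,3-dipolar cycloaddition of a nitrone to an alkyne. The bonds C2-C5 and O7-C8 form, and the drawn product holds a ring of five atoms. C2-N4 drops to a single bond, and C5-C8 drops to a double bond.

What should this step cost? The forecaster reasoned that the phenyl group would stabilise the nitrone slightly. It expected that to add a little to the barrier. The forecaster thought that bromine would leave the alkyne mildly activated. And what should the step release? The forecaster reasoned that two new single bonds would replace two pi bonds. It expected a strongly exothermic step.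

Each number needs its frame first. The setting, unless another is named: electronic energy, ωB97M-V/def2-TZVP//B3LYP-D3(BJ)/def2-SVP, the gas phase, with a barrier measured from the separated molecules. How high, then, is the saddle point? The climb comes out as a 9.7 kcal/mol barrier at ωB97M-V/def2-TZVP//B3LYP-D3(BJ)/def2-SVP in the gas phase, in electronic energy, above the separated molecules. The blind forecast of 14.0 kcal/mol for the barrier in electronic energy above the separated molecules at ωB97M-V/def2-TZVP//B3LYP-D3(BJ)/def2-SVP in the gas phase came out 4.3 kcal/mol too high.

What happens once vibrations are counted? Zero-point energy gives a 10.7 kcal/mol barrier at ωB97M-V/def2-TZVP//B3LYP-D3(BJ)/def2-SVP in the gas phase, in electronic energy with zero-point energy, above the separated molecules. Going from electronic energy to electronic energy with zero-point energy at B3LYP-D3(BJ)/def2-SVP in the gas phase moves the barrier, counted from the separated molecules, by 1.0 kcal/mol: the two values count as about the same. The enthalpy of activation is the heat content of the saddle point minus that of the separated molecules, with zero-point and thermal energy counted in. For this step the calculation has a 10.2 kcal/mol barrier at ωB97M-V/def2-TZVP//B3LYP-D3(BJ)/def2-SVP in the gas phase, in enthalpy, above the separated molecules. Going from electronic energy to enthalpy at B3LYP-D3(BJ)/def2-SVP in the gas phase moves the barrier, counted from the separated molecules, by 0.5 kcal/mol: the two values count as about the same.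

Is free energy a different matter? The harmonic treatment yields a 21.5 kcal/mol barrier at ωB97M-V/def2-TZVP//B3LYP-D3(BJ)/def2-SVP in the gas phase, in free energy (harmonic, 1 atm), above the separated molecules. Going from electronic energy to free energy (harmonic, 1 atm) at B3LYP-D3(BJ)/def2-SVP in the gas phase raises the barrier, counted from the separated molecules, by 11.8 kcal/mol. How much hangs on the low modes? Their treatment after Grimme yields a 22.3 kcal/mol barrier at ωB97M-V/def2-TZVP//B3LYP-D3(BJ)/def2-SVP in the gas phase, in free energy (low modes after Grimme, 1 atm), above the separated molecules. And how much hangs on the standard state? Moving to the other standard state, the harmonic figure is a 19.6 kcal/mol barrier at ωB97M-V/def2-TZVP//B3LYP-D3(BJ)/def2-SVP in the gas phase, in free energy (harmonic, 1 M), above the separated molecules. The low-mode figure is a 20.4 kcal/mol barrier at ωB97M-V/def2-TZVP//B3LYP-D3(BJ)/def2-SVP in the gas phase, in free energy (low modes after Grimme, 1 M), above the separated molecules.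

Where does the step lead? The path reaches a -51.6 kcal/mol reaction energy at ωB97M-V/def2-TZVP//B3LYP-D3(BJ)/def2-SVP in the gas phase, in electronic energy, between the minima at the two ends of the path. A second figure is a -50.7 kcal/mol reaction energy at B3LYP-D3(BJ)/def2-SVP in the gas phase, in electronic energy, between the minima at the two ends of the path. The separate molecules show a -57.2 kcal/mol reaction energy at ωB97M-V/def2-TZVP//B3LYP-D3(BJ)/def2-SVP in the gas phase, in electronic energy, between the separate, relaxed molecules of the two sides. The blind forecast of -41.0 kcal/mol for the reaction energy in electronic energy between the separate, relaxed molecules of the two sides at ωB97M-V/def2-TZVP//B3LYP-D3(BJ)/def2-SVP in the gas phase came out 16.2 kcal/mol too high.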